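What does the step `C1CC1[C:9](C1CC1)=[S+:3][O-:2].C[C:1]#[C:5]Br>>C[C:1]1=[C:5](Br)[C:9](C2CC2)(C2CC2)[S:3][O:2]1` make of its two molecules, bond by bond? Two cyclopropyl groups sit on C9 of `[O-:2][S+:3]=[C:9](C1CC1)C1CC1`, and C9 is doubly bonded to S3. S3 bears a formal positive charge, and O2, attached to it, bears a formal negative charge. In `C[C:1]#[C:5]Br` the triple bond C5-C1 carries a bromine atom on C5 and a methyl group on C1. The step drawn here, read from left to right, is a 1,3-dipolar cycloaddition of a sulfine (a thiocarbonyl oxide) to an alkyne. Two bonds form: C9-C5 links the carbon with the two cyclopropyl groups to the carbon with the bromine atom, and O2-C1 links the oxygen to the carbon with the methyl group. C9-S3 drops to a single bond, and C5-C1 drops to a double bond. The formal charges on S3 and O2 are gone on the product side, where C9 has four single bonds. The product `C[C:1]1=[C:5](Br)[C:9](C2CC2)(C2CC2)[S:3][O:2]1` is one molecule with a ring of five atoms, C1, C5, C9, S3 and O2, so both ends of the three-atom unit C9, S3, O2 are tied to the two alkyne carbons. In this class two molecules become one; for both reaction energies the reactant side's energy is taken off the product side's: a difference between the separate, relaxed molecules of the two sides; geometries, harmonic frequencies and energies are all computed at B3LYP-D3(BJ)/def2-SVP in the gas phase. The correction of this step is +3.1 kcal/mol: its reaction energy is -63.8 kcal/mol in electronic energy and -60.7 kcal/mol with zero-point energy. Every vibration keeps some energy even at absolute zero, its zero-point energy; two molecules end as one, so free motion has turned into further vibrations, and the product side holds more zero-point energy. Whatever the class, over 22,029 computed steps in which two molecules become one, the largest with 28 non-hydrogen atoms, the median correction is +4.5 kcal/mol, four in five from +3.4 kcal/mol to +5.6 kcal/mol; for a similar step of a class not counted here: add 4.5 kcal/mol to its electronic reaction energy; margin 1.1 kcal/mol. That margin comes from the classes counted, most of them cycloadditions, and holds less often outside them. The 679 steps counted for this class have their median correction at +4.3 kcal/mol, and four in five of the corrections lie between +3.8 kcal/mol and +4.8 kcal/mol; this step lies under that range. The reaction energy with zero-point energy of a further step of this class is estimated by its electronic reaction energy plus 4.3 kcal/mol, the margin being 0.5 kcal/mol, as far as that range reaches from the median; neither margin says how accurate a reaction energy is at this level: each measures the spread of the correction. Here the rule by the count of molecules yields -59.3 kcal/mol and the calculation -60.7 kcal/mol: a gap of 1.4 kcal/mol, outside that rule's margin of 1.1 kcal/mol. With the class known, -63.8 kcal/mol plus 4.3 kcal/mol comes to -59.5 kcal/mol, which leaves 1.2 kcal/mol to the computed -60.7 kcal/mol, outside the class's margin of 0.5 kcal/mol; on this step the class's rule is the closer of the two. The def2-SVP basis is too small for the bonds of oxidised sulfur. This step's electronic reaction energy is better taken from ωB97M-V/def2-TZVP, which on the same geometries gives -54.6 kcal/mol.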